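`[CH2:5]=[N+:2]=[N-:9].CS/[CH:4]=[CH:8]/C`

Let me start with the bonds. C5-C8 forms. N9-C4 forms. Those are the two new bonds, and I hold on to them for the whole walk.

Now the molecules. One partner is `[CH2:5]=[N+:2]=[N-:9]`. It is a chain of three heavy atoms: the methylene carbon C5, the central nitrogen N2 with a formal positive charge, the terminal nitrogen N9 with a formal negative charge. The other partner is `CS/[CH:4]=[CH:8]/C`. Its double bond joins C4 and C8. C4 carries the methylthio group. C8 carries a methyl group.

I pair the ends. C5 goes to C8, the carbon with the methyl group. N9 goes to C4, the carbon with the sulfur substituent. The product is `CS[C@@H:4]1[N:9]=[N:2][CH2:5][C@H:8]1C`. I trace its ring: C4, N9, N2, C5, C8, and round to C4 again. Five atoms, so a five-membered ring closes.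

What happens to the old bonds as drawn? C5-N2 drops to a single bond. C8-C4 drops to a single bond. The formal charges on the two nitrogens are gone in the product. The reacting atoms at the transition state form a ring of five atoms.

Now my questions. Where along the path does the transition state lie? How high is the barrier? Where do the two new bonds stand at chosen points of the path? Does the path hold an intermediate?

I need conventions in place. For energies, the level is B3LYP-D3(BJ)/def2-SVP in the gas phase and the energies are given in electronic energy, unless something else is named; a barrier is counted from the complex of the two partners. For the bonds, by bond order is meant the Wiberg bond order in the IAO basis.

I begin at the reactant end. What I want there is the gap between C5 and C8, the gap between N9 and C4, and the energy. In the calculation, 3% into the stretch of the path in which the bonds change, the electronic energy at B3LYP-D3(BJ)/def2-SVP in the gas phase stands at 10.0 kcal/mol above the complex of the two partners; C5-C8 is 2.60 Å long (bond order 0.07), N9-C4 is 2.67 Å long (0.05).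

Next I look for the top. Here I ask for its position, and the transition state comes at 35% of the stretch of the path in which the bonds change. I take the point that lies there and look at the same two contacts again. 35% into the stretch of the path in which the bonds change, the electronic energy at B3LYP-D3(BJ)/def2-SVP in the gas phase stands at 19.1 kcal/mol above the complex of the two partners; C5-C8 is 2.18 Å long (bond order 0.38), N9-C4 is 2.40 Å long (0.27). On the character of this saddle point, judged by how far the bond changes have come, the transition state is early.

I move on, past the top. The same two distances are what I watch, and the bond orders beside them. 50% into the stretch of the path in which the bonds change, the electronic energy at B3LYP-D3(BJ)/def2-SVP in the gas phase stands at 14.6 kcal/mol above the complex of the two partners; C5-C8 is 1.97 Å long (bond order 0.65), N9-C4 is 2.26 Å long (0.46).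

How far along does each new bond reach its midpoint of change? For the carbon-carbon contact, C5-C8 is half changed at 41% of the stretch of the path in which the bonds change. For the nitrogen-carbon contact, N9-C4 is half changed at 52% of that stretch.

Is there a stop on the way, a resting place between the partners and the ring? On this the computed path is clear: the path runs in one stage.

That leaves the height of the climb. The geometry's own level yields a 19.1 kcal/mol barrier in electronic energy above the complex of the two partners at B3LYP-D3(BJ)/def2-SVP in the gas phase. A second treatment on the same geometries comes out as a 21.2 kcal/mol barrier in electronic energy above the complex of the two partners at ωB97M-V/def2-TZVP//B3LYP-D3(BJ)/def2-SVP in the gas phase.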